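Here is the step for today, class: `C=C[C:9]#[N+:4][O-:8].COC(=O)[C:6](OC(C)=O)=[CH2:1]>>C=C[C:9]1=[N:4][O:8][C@:6](OC(C)=O)(C(=O)OC)[CH2:1]1`. The forecaster thought of the ring at once: C9, N4 and O8 should add across C1 and C6 to close five atoms into one ring. The step drawn here, read from left to right, is a 1,3-dipolar cycloaddition of a nitrile oxide to an alkene. Partner A is `C=C[C:9]#[N+:4][O-:8]`, which bears N4, O8 and C9, and partner B is `[CH2:1]=[C:6](OC(C)=O)C(=O)OC`, which bears C1 and C6.

Read the drawing with me before anything else. C9 carries a vinyl group and is triple-bonded to N4, N4 bears the formal plus charge, and O8 bears the formal minus. C1 is a bare methylene end, while C6 carries an ester group and an acetoxy group. Two bonds form, C9-C1 and O8-C6; C1-C6 drops to a single bond, and C9-N4 ends as a double bond.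

What barrier would you write down from that? The forecaster reasoned that the ester group and the acetoxy group would pull the alkene in opposite directions, and it thought this should ease the addition. It judged that a barrier counted from the complex of the two partners would be easy to cross, and it guessed a single figure for it.

How far apart should the reacting atoms be at the top of the climb? The forecaster reasoned that the two groups on C6 would make O8-C6 form late, so it expected C9-C1 to be clearly shorter than O8-C6. It guessed a length for each. It also expected both new bonds to be still long at that point, and it guessed an early transition state.

Now to the calculation, and first to its convention: barriers are counted from the complex of the two partners; unless something else is named they are given in electronic energy, in the gas phase, at ωB97M-V/def2-TZVP//B3LYP-D3(BJ)/def2-SVP. Which pair of orbitals sits closer in energy? The gap from the HOMO of partner B to the LUMO of partner A at B3LYP-D3(BJ)/def2-SVP, 5.9 eV, is larger than the gap from the HOMO of partner A to the LUMO of partner B at B3LYP-D3(BJ)/def2-SVP, 5.3 eV. What does it cost to bend the partners into shape? The electronic distortion energy of partner B at B3LYP-D3(BJ)/def2-SVP in the gas phase, 5.8 kcal/mol, is smaller than that of partner A, 15.8 kcal/mol. And what comes back once they interact? The calculation has an electronic interaction energy of -16.8 kcal/mol between the two distorted partners at the transition state at B3LYP-D3(BJ)/def2-SVP in the gas phase. Does the medium move the barrier? Going from the gas phase to the SMD (solvation model based on density) continuum model of acetonitrile at B3LYP-D3(BJ)/def2-SVP, in electronic energy, raises the barrier, counted from the separated molecules, by 1.3 kcal/mol, and going from the gas phase to the SMD (solvation model based on density) continuum model of toluene at B3LYP-D3(BJ)/def2-SVP, in electronic energy, raises the barrier, counted from the separated molecules, by 1.5 kcal/mol.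

Now start the count at the complex of the two partners instead, and run through the levels. With the saddle point and the minima on both sides kept as optimised at B3LYP-D3(BJ)/def2-SVP, the barrier in electronic energy above the complex of the two partners in the gas phase comes to 15.9 kcal/mol at B3LYP-D3(BJ)/def2-SVP, 15.9 kcal/mol at B3LYP-D3(BJ)/def2-TZVP, 15.2 kcal/mol at PBE0-D3(BJ)/def2-SVP, 15.0 kcal/mol at PBE0-D3(BJ)/def2-TZVP and 18.9 kcal/mol at ωB97M-V/def2-TZVP. The blind forecast of 13.0 kcal/mol for the barrier in electronic energy above the complex of the two partners at ωB97M-V/def2-TZVP//B3LYP-D3(BJ)/def2-SVP in the gas phase came out 5.9 kcal/mol too low. And the far end of the path? Closing the ring comes with a -43.5 kcal/mol reaction energy in electronic energy between the minima at the two ends of the path at ωB97M-V/def2-TZVP//B3LYP-D3(BJ)/def2-SVP in the gas phase.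

What about the shape at the top? Take the forming bonds one at a time. The optimised structure has a C9-C1 distance of 2.16 Å at the transition state. The forecast of 2.15 Å for C9-C1 came out 0.01 Å too short, which counts as a hit. Turn to the oxygen end, where the saddle point has an O8-C6 distance of 2.44 Å. The forecast of 2.45 Å for O8-C6 came out 0.01 Å too long, which counts as a hit. In the finished ring you meet a C9-C1 distance of 1.50 Å at the product end of the path and an O8-C6 distance of 1.43 Å.

Lengths are one measure, and you need a second one now. Here is its definition: by bond order is meant the Wiberg bond order in the IAO basis, by charge the IAO charge, at B3LYP-D3(BJ)/def2-SVP. At the saddle point you find a bond order of 0.31 for C9-C1 at the transition state and a bond order of 0.15 for O8-C6. The bonds already present in the partners carry a bond order of 2.05 for C9-N4, a bond order of 1.57 for C1-C6 and a bond order of 1.42 for N4-O8.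

How does the path run? Along the path the bonds change in one stage, and along the path C9-C1 changes before O8-C6. How far have the new bonds come at the top? C9-C1 has made 31% of its change in bond order at the transition state, and O8-C6 has made 16% of its change in bond order. The two forming bonds have made 23% of their change in bond order on average. The blind forecast that the transition state would be early holds: this is an early transition state.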